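`C=C[CH:8]([O:3][CH:4]=C)[NH2:9]`

Student: If I see only the drawn structures of this fragmentation, how high a barrier can I estimate, and what does the transition state look like?

Tutor: Let us start where a forecaster started who had nothing but the structures. To the forecaster this was a costly way of expelling dihydrogen. The forecaster reasoned that the vinylic bond from C4 to its hydrogen would be strong and unwilling to give the hydrogen up. It reasoned that the bond from N9 to its hydrogen would be strong as well. The forecaster thought that the two hydrogens could bind each other only once both donors had been stretched a good way, so the barrier should exceed that of ordinary fragmentations of this type. The forecaster expected the two hydrogens to have moved away from their donors at the saddle point, and it reasoned that the transition state should therefore be product-like. Of the two donor bonds, the forecaster expected the one on C4 to be the more stretched and the one on N9 to be somewhat less extended.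

Now the structures themselves. The reactant is `C=C[CH:8]([O:3][CH:4]=C)[NH2:9]`. The atom C8 carries a vinyl group, the amino nitrogen N9 and the ether oxygen O3, and O3 is joined to the vinylic carbon C4. In the step C8-O3 breaks, C4-H4 breaks, N9-H9 breaks and H9-H4 forms. The products are the imine `[H]/[N:9]=[CH:8]/C=C`, ketene `C=[C:4]=[O:3]` and dihydrogen `[H][H]`. Counting H9, N9, C8, O3, C4 and H4 gives a ring of six reacting atoms at the transition state.

Take the geometry next, beginning with the vinylic donor bond. The calculation gives C4-H4 at 1.10 Å at the reactant end of the path and C4-H4 at 1.50 Å at the transition state. On this length, the forecast of 1.55 Å for C4-H4 is 0.05 Å longer than the calculated value and counts as a hit. For the donor bond on nitrogen the calculation gives N9-H9 at 1.02 Å at the reactant end of the path and N9-H9 at 1.35 Å at the transition state. On this length, the forecast of 1.35 Å for N9-H9 is exactly the calculated value and counts as a hit. The other two bonds that form or break complete the geometry: the calculation finds C8-O3 at 2.62 Å and H9-H4 at 0.96 Å. The saddle point has a single imaginary frequency of 1049i cm-1, and of the stretching of the four forming and breaking bonds in the imaginary mode, N9-H9 makes up 48%.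

How far has each bond come? A convention is needed here: by bond order is meant the Wiberg bond order in the IAO basis, by charge the IAO charge, at B3LYP-D3(BJ)/def2-SVP. For the ether bond the calculation finds that C8-O3 stands at 93% of its change in bond order at the transition state, while H9-H4 stands at 45% of its change in bond order. For the two donor bonds, C4-H4 stands at 62% of its change in bond order, and N9-H9 stands at 57% of its change in bond order. As for the sequence, along the path C8-O3 changes before C4-H4, and along the path C4-H4 and N9-H9 change together. Over the whole set, on average the four forming and breaking bonds stand at 64% of their change in bond order at the transition state. On the position of the saddle point, the blind forecast that the transition state would be late holds: the transition state is late.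

That leaves your question about the height. A word on how the energies are counted: barriers are counted from the minimum at the reactant end of the path; unless something else is named they are given in electronic energy, in the gas phase, at ωB97M-V/def2-TZVP//B3LYP-D3(BJ)/def2-SVP. Two other functionals can be asked on the same geometries. One gives a barrier of 54.6 kcal/mol in electronic energy above the minimum at the reactant end of the path at B3LYP-D3(BJ)/def2-SVP in the gas phase. Another gives a barrier of 64.8 kcal/mol in electronic energy above the minimum at the reactant end of the path at M06-2X/def2-TZVP//B3LYP-D3(BJ)/def2-SVP in the gas phase. The calculation that the estimate is held against gives a barrier of 63.7 kcal/mol in electronic energy above the minimum at the reactant end of the path at ωB97M-V/def2-TZVP//B3LYP-D3(BJ)/def2-SVP in the gas phase. On the height, the blind forecast of 72.0 kcal/mol for the barrier in electronic energy above the minimum at the reactant end of the path at ωB97M-V/def2-TZVP//B3LYP-D3(BJ)/def2-SVP in the gas phase lies 8.3 kcal/mol over the calculated value.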